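`Cc1cc[n:7]([CH3:1])[n:9]1`

Two methyl groups sit on the ring as drawn, one on N7 and one on the ring carbon next to N9: `Cc1cc[n:7]([CH3:1])[n:9]1>>Cc1cc[n:7][n:9]1[CH3:1]`. The steps of its class are taken from two public data sets and computed anew: those in which the same pattern of bonds between the same elements forms, breaks and changes in order.

The reactant, `Cc1cc[n:7]([CH3:1])[n:9]1`, is a dimethyl pyrazole. Its ring has five atoms, three carbons and two nitrogens, and the two nitrogens stand side by side. N7 and N9 are those two nitrogens. Going round the ring from N7, the atoms are N9, the carbon that bears the second methyl group, then two carbons with one hydrogen each, and back to N7. N7 has three bonds to other heavy atoms: two in the ring and one to the methyl carbon C1. N9 has two, both in the ring, and carries nothing outside it. The other ring neighbour of N7 is a carbon with a hydrogen; the other ring neighbour of N9 is the carbon with the methyl group. Neither structure has a formal charge anywhere.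

One molecule goes in and one comes out, with the same atoms in each, and no partner or reagent appears in the equation. The step takes one methyl group, C1 with its three hydrogens, from one ring nitrogen to its neighbour. The C1-N7 bond breaks. The C1-N9 bond forms. These two are the bonds that change. In the product, `Cc1cc[n:7][n:9]1[CH3:1]`, N9 bears C1 and N7 carries nothing outside the ring, which puts the two methyl groups on neighbouring ring atoms.

Geometries from B3LYP-D3(BJ)/def2-SVP; on them electronic energies in the gas phase, barriers from the minimum at the reactant end of the path. From M06-2X/def2-TZVP to ωB97M-V/def2-TZVP this step's barrier goes from 70.3 kcal/mol to 69.6 kcal/mol: by -0.7 kcal/mol. For that change the class's median is -0.1 kcal/mol over 59 steps computed alike; eight of ten lie between -1.8 kcal/mol and +0.6 kcal/mol; this step lies inside that span. Between M06-2X/def2-TZVP and ωB97M-V/def2-TZVP the class's median move is small, -0.1 kcal/mol: on a next step of this class computed alike it is the allowance that counts: 1.7 kcal/mol around the barrier at M06-2X/def2-TZVP with the median added, as in eight of ten or more of these steps. On this step itself 70.3 kcal/mol with the median added gives 70.2 kcal/mol, 0.6 kcal/mol from the 69.6 kcal/mol at ωB97M-V/def2-TZVP: within that allowance; taken as it is, the barrier at M06-2X/def2-TZVP misses that at ωB97M-V/def2-TZVP by 0.7 kcal/mol; this step is itself among the 59 steps counted.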